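The step to read is `[CH:7]#[N+:8][NH-:6].COC(OC)[C:3]1=[CH:4]CCC1>>COC(OC)[C@@:3]12CCC[C@@H:4]1[CH:7]=[N:8][NH:6]2`. In the alkene, C3 carries the dimethoxymethyl group and two ring bonds, while C4 carries one hydrogen and one ring carbon, both in a five-membered ring. In the three-atom reactant, C7 and N6 each bear one hydrogen, and N8 stands between them with a formal positive charge against the formal negative charge on N6. As drawn, from left to right, this step is a 1,3-dipolar cycloaddition of a nitrile imine to an alkene. Two bonds form, C7-C4 and N6-C3, while C4-C3 drops to a single bond and C7-N8 drops from a triple to a double bond. A second five-membered ring closes through C3, C4, C7, N8 and N6, and C3 ends up as a quaternary carbon.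

The forecaster reasoned that a high-energy dipole would release energy on converting two pi systems into two sigma bonds. The forecaster thought that an unsymmetrical, polarizable dipole would keep the barrier down. It expected the new quaternary centre at C3 to add some cost.

The count needs a convention: unless something else is named, barriers are counted from the separated molecules and given in electronic energy, in the gas phase, at ωB97M-V/def2-TZVP//B3LYP-D3(BJ)/def2-SVP. The calculation arrives at a barrier of 6.8 kcal/mol above the separated molecules, in electronic energy at ωB97M-V/def2-TZVP//B3LYP-D3(BJ)/def2-SVP in the gas phase. The blind forecast of 13.0 kcal/mol for the barrier in electronic energy above the separated molecules at ωB97M-V/def2-TZVP//B3LYP-D3(BJ)/def2-SVP in the gas phase came out 6.2 kcal/mol too high.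

The two partners also form a complex at the reactant end of the path, and this minimum offers a second zero. Counted from there, the same saddle point carries a barrier of 13.5 kcal/mol above the complex of the two partners, in electronic energy at ωB97M-V/def2-TZVP//B3LYP-D3(BJ)/def2-SVP in the gas phase. The level that built the structures gives a gap of its own between the two zeros. Counted from the complex of the two partners the barrier in electronic energy at B3LYP-D3(BJ)/def2-SVP in the gas phase is 9.6 kcal/mol higher than counted from the separated molecules. One caution: in a basis of this size each partner borrows the other's basis functions once the two are close, which lowers the complex and the transition state by a few kcal/mol against the separated molecules (basis-set superposition).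

Next comes the level of theory. Keeping the structures of the saddle point and of the minima on both sides as B3LYP-D3(BJ)/def2-SVP gave them, the barrier in electronic energy above the separated molecules in the gas phase is 3.0 kcal/mol at B3LYP-D3(BJ)/def2-SVP, 3.0 kcal/mol at PBE0-D3(BJ)/def2-SVP, 6.6 kcal/mol at ωB97X-D/6-311+G(d,p), 8.9 kcal/mol at ωB97X-D/def2-TZVP and 6.8 kcal/mol at ωB97M-V/def2-TZVP. Each of these values can also be read as a shift against the level of the geometry. From B3LYP-D3(BJ)/def2-SVP to PBE0-D3(BJ)/def2-SVP//B3LYP-D3(BJ)/def2-SVP the barrier, counted from the separated molecules, moves by 0.0 kcal/mol: the two values count as about the same; both barriers are in electronic energy in the gas phase. Two more shifts belong here. With B3LYP-D3(BJ)/def2-SVP as the reference, ωB97X-D/6-311+G(d,p)//B3LYP-D3(BJ)/def2-SVP gives a barrier, counted from the separated molecules, that is 3.6 kcal/mol higher, in electronic energy in the gas phase. The remaining comparison uses the same reference. With B3LYP-D3(BJ)/def2-SVP as the reference, ωB97X-D/def2-TZVP//B3LYP-D3(BJ)/def2-SVP gives a barrier, counted from the separated molecules, that is 5.9 kcal/mol higher, in electronic energy in the gas phase.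

Continuum models of two solvents come last among the settings. Going from the gas phase to a conductor-like polarizable continuum model of acetonitrile at B3LYP-D3(BJ)/def2-SVP, in electronic energy, raises the barrier, counted from the separated molecules, by 2.3 kcal/mol, while going from the gas phase to the SMD (solvation model based on density) continuum model of acetonitrile at B3LYP-D3(BJ)/def2-SVP, in electronic energy, raises the barrier, counted from the separated molecules, by 1.8 kcal/mol. Turning to the second solvent, going from the gas phase to a conductor-like polarizable continuum model of toluene at B3LYP-D3(BJ)/def2-SVP, in electronic energy, raises the barrier, counted from the separated molecules, by 1.3 kcal/mol, while going from the gas phase to the SMD (solvation model based on density) continuum model of toluene at B3LYP-D3(BJ)/def2-SVP, in electronic energy, moves the barrier, counted from the separated molecules, by 0.9 kcal/mol: the two values count as about the same.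

What remains is where the step leads. The path ends at a reaction energy of -61.8 kcal/mol between the minima at the two ends of the path, in electronic energy at ωB97M-V/def2-TZVP//B3LYP-D3(BJ)/def2-SVP in the gas phase. The same path shows a reaction energy of -54.1 kcal/mol between the minima at the two ends of the path, in electronic energy at B3LYP-D3(BJ)/def2-SVP in the gas phase. The two sides show a reaction energy of -70.3 kcal/mol between the separate, relaxed molecules of the two sides, in electronic energy at ωB97M-V/def2-TZVP//B3LYP-D3(BJ)/def2-SVP in the gas phase. The blind forecast of -50.0 kcal/mol for the reaction energy in electronic energy between the separate, relaxed molecules of the two sides at ωB97M-V/def2-TZVP//B3LYP-D3(BJ)/def2-SVP in the gas phase came out 20.3 kcal/mol too high.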